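`COC(=O)[C:6]1=[CH:3][C@H:11]2[CH2:7][CH2:8][C@@H:4]1[C:9](C#N)=[C:2]2C#N`

Notes to self on one saddle point and the several numbers it can carry. Start with the drawing. C4 and C11 are the bridgeheads, each with one hydrogen, linked by three two-carbon bridges. One bridge is C7 and C8, two methylene ends with nothing on them beyond hydrogen. C4 is bonded to C6, which carries the ester group, and to C9, which carries a cyano group. C11 is bonded to C3, which carries hydrogen, and to C2, which carries the second cyano group. C6 and C3 make up the second bridge, C9 and C2 the third, and each of those two is drawn as a double bond.

The step as drawn: `COC(=O)[C:6]1=[CH:3][C@H:11]2[CH2:7][CH2:8][C@@H:4]1[C:9](C#N)=[C:2]2C#N>>COC(=O)[c:6]1[cH:3][cH:11][c:2](C#N)[c:9](C#N)[cH:4]1.[CH2:7]=[CH2:8]`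

As drawn, from left to right, this step is a retro-Diels-Alder loss of an alkene from a bicyclooctadiene to an arene.

Reading across the arrow, C11-C7 and C4-C8 break, and C8-C7 rises to a double bond in the leaving molecule, `C=C`. The ring through C6, C3, C11, C2, C9 and C4 ends up as the arene `COC(=O)c1ccc(C#N)c(C#N)c1`.

Still open: how high is the saddle point between these ends, counted from where, how far does that number move with the level of theory, and what does a continuum solvent do to it? The left side of the arrow holds one molecule, so any zero lies on that molecule.

For these notes, what follows is electronic energy at ωB97M-V/def2-TZVP on geometries from B3LYP-D3(BJ)/def2-SVP in the gas phase wherever nothing else is named, with each barrier counted from the reactant at its lowest located minimum. The calculation finds a barrier in electronic energy above the reactant at its lowest located minimum at ωB97M-V/def2-TZVP//B3LYP-D3(BJ)/def2-SVP in the gas phase that comes to 36.3 kcal/mol. The other zero to check is the end of the path itself, and the climb from there is a barrier in electronic energy above the minimum at the reactant end of the path at ωB97M-V/def2-TZVP//B3LYP-D3(BJ)/def2-SVP in the gas phase that comes to 36.3 kcal/mol.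

Next question: what do other levels make of the same structures? Keeping the structures of the saddle point and of the minima on both sides as B3LYP-D3(BJ)/def2-SVP gave them, the barrier in electronic energy above the reactant at its lowest located minimum in the gas phase is 30.4 kcal/mol at B3LYP-D3(BJ)/def2-SVP, 27.7 kcal/mol at B3LYP-D3(BJ)/def2-TZVP, 34.6 kcal/mol at PBE0-D3(BJ)/def2-TZVP and 36.3 kcal/mol at ωB97M-V/def2-TZVP. Now the shifts against the level that supplied the geometries. Going from B3LYP-D3(BJ)/def2-SVP to B3LYP-D3(BJ)/def2-TZVP//B3LYP-D3(BJ)/def2-SVP, in electronic energy in the gas phase, lowers the barrier, counted from the reactant at its lowest located minimum, by 2.7 kcal/mol. Going from B3LYP-D3(BJ)/def2-SVP to PBE0-D3(BJ)/def2-TZVP//B3LYP-D3(BJ)/def2-SVP, in electronic energy in the gas phase, raises the barrier, counted from the reactant at its lowest located minimum, by 4.2 kcal/mol.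

The medium comes last, with two solvents and two models each. Going from the gas phase to a conductor-like polarizable continuum model of acetonitrile at B3LYP-D3(BJ)/def2-SVP, in electronic energy, moves the barrier, counted from the reactant at its lowest located minimum, by 0.7 kcal/mol, which counts as about the same. Same solvent, other model: going from the gas phase to the SMD (solvation model based on density) continuum model of acetonitrile at B3LYP-D3(BJ)/def2-SVP, in electronic energy, moves the barrier, counted from the reactant at its lowest located minimum, by 0.0 kcal/mol, which counts as about the same. The second solvent gets the same pair of models. Going from the gas phase to a conductor-like polarizable continuum model of toluene at B3LYP-D3(BJ)/def2-SVP, in electronic energy, moves the barrier, counted from the reactant at its lowest located minimum, by 0.3 kcal/mol, which counts as about the same. Then the other model: going from the gas phase to the SMD (solvation model based on density) continuum model of toluene at B3LYP-D3(BJ)/def2-SVP, in electronic energy, moves the barrier, counted from the reactant at its lowest located minimum, by 0.5 kcal/mol, which counts as about the same.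

Finally, where the step leads. The step shows a 0.9 kcal/mol reaction energy in electronic energy between the minima at the two ends of the path at B3LYP-D3(BJ)/def2-SVP in the gas phase. It also shows a 4.4 kcal/mol reaction energy in electronic energy between the minima at the two ends of the path at ωB97M-V/def2-TZVP//B3LYP-D3(BJ)/def2-SVP in the gas phase.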